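`C[C:7]#[N+:9][O-:6].CC(=O)C1=CC(=O)[CH:1]=[CH:5]C1=O`

Five atoms make up the ring in which the bonds change: C7, N9 and O6 from one molecule, C1 and C5 from the other. Getting the partners straight for later. The three-atom unit is acetonitrile oxide, `C[C:7]#[N+:9][O-:6]`: a methyl group on C7, C7 triple-bonded to N9, and O6 on N9, with the formal plus charge on N9 and the formal minus charge on O6. The two-atom unit is one double bond of acetylbenzoquinone, `CC(=O)C1=CC(=O)[CH:1]=[CH:5]C1=O`.

The quinone is a six-membered carbon ring with two ketone carbonyl groups opposite each other and two ring double bonds between them. C1 and C5 are the carbons of the unsubstituted double bond, and each carries one hydrogen. Each also has a carbonyl carbon as its ring neighbour, a different one for each. The other ring double bond is the substituted one. Its acetyl-bearing carbon is bonded to the carbonyl carbon next to C5, and its hydrogen-bearing carbon is bonded to the carbonyl carbon next to C1. So the acetyl group sits on neither C1 nor C5; the nearest reacting atom to its ring carbon is C5, with one carbonyl carbon in between.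

What happens: C7-C5 forms, O6-C1 forms, C5-C1 drops to a single bond and C7-N9 drops to a double bond. The product is `CC(=O)C1=CC(=O)[C@@H:1]2[O:6][N:9]=[C:7](C)[C@@H:5]2C1=O`. Its new five-membered ring runs C1, O6, N9, C7, C5 and back to C1, fused to the six-membered ring at C1 and C5. The methyl group stays on C7. C1 now holds O6, its hydrogen and its carbonyl neighbour. C5 holds C7, its hydrogen and the carbonyl neighbour on the acetyl side. Both ketone carbonyl groups remain, and so does the acetyl-bearing ring double bond.

54 reactions that we have computed ourselves make up a card of this reaction's class: each, as drawn, a 1,3-dipolar cycloaddition of a nitrile oxide to an alkene, each with a path that joins its two ends; all of them pair a nitrile oxide with a doubly activated cyclic alkene. At ωB97M-V/def2-TZVP//B3LYP-D3(BJ)/def2-SVP in the gas phase, all energies are electronic; a barrier counts from the separated molecules. From 5.1 kcal/mol to 12.6 kcal/mol run the middle eight tenths of the card's barriers; the median of all is 7.4 kcal/mol. As an estimate for a member left out, the median of the others has a mean absolute error of 2.3 kcal/mol; for 56% of the members it lies within two kcal/mol. This reaction's own estimate, made without it, is 7.3 kcal/mol. Calculated, the barrier is 7.8 kcal/mol. That lies inside the span of the card's middle eight tenths. The estimate missed by 0.5 kcal/mol, too low; that is smaller than the card's mean error of 2.3 kcal/mol. At the saddle point, C7-C5 measures 2.11 Å to 2.24 Å in eight of ten of the card's reactions, 2.17 Å by the card's estimate and 2.14 Å in the calculation; O6-C1 measures 2.20 Å to 2.38 Å in eight of ten of the card's reactions, 2.29 Å by the card's estimate and 2.23 Å in the calculation. By how far its bonds have changed, this is an early transition state.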